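`CC(=O)[CH:1]=[N+:7]=[N-:2].CC(=O)N(C)C[C:5]#[CH:3]`

Question: how high is the barrier of the step below, and on what does that number depend?

Five atoms, C1, N7, N2, C5 and C3, make up the ring in which the bonds change in `CC(=O)[CH:1]=[N+:7]=[N-:2].CC(=O)N(C)C[C:5]#[CH:3]>>CC(=O)N(C)C[C:5]1=[CH:3][C@H:1](C(C)=O)[N:7]=[N:2]1`. As drawn, from left to right, this step is a 1,3-dipolar cycloaddition of a diazo compound to an alkyne.

In the diazo compound `CC(=O)[CH:1]=[N+:7]=[N-:2]`, C1 carries one hydrogen and a carbonyl group, N7 bears the positive formal charge and N2 the negative one. In the alkyne `CC(=O)N(C)C[C:5]#[CH:3]`, C3 is the terminal carbon, and C5 carries the methylene group that leads to the amide nitrogen. Two bonds form: C1-C3 joins the diazo carbon to the terminal alkyne carbon, and N2-C5 joins the terminal nitrogen to the internal alkyne carbon. C1-N7 drops to a single bond, and C3-C5 goes from a triple bond to the double bond of the ring. The product carries no formal charges. In the optimised transition state the carbonyl group on C1 is s-trans, its oxygen on the side of its bond to C1 away from the double bond C1-N7.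

How high is the saddle point, from which starting point is it counted, and how does the number move with the method and the surrounding medium?

The setting, unless another is named: electronic energy, ωB97M-V/def2-TZVP//B3LYP-D3(BJ)/def2-SVP, the gas phase, with a barrier measured from the separated molecules. For the climb to the saddle point the calculation finds a barrier of 16.5 kcal/mol at ωB97M-V/def2-TZVP//B3LYP-D3(BJ)/def2-SVP in the gas phase, in electronic energy, above the separated molecules.

The two partners also form a complex, a minimum at the reactant end of the path, and that minimum is a starting point of its own. The same saddle point then carries a barrier of 23.1 kcal/mol at ωB97M-V/def2-TZVP//B3LYP-D3(BJ)/def2-SVP in the gas phase, in electronic energy, above the complex of the two partners.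

How far apart do the two starting points lie for the optimised geometries? Counted from the complex of the two partners the barrier in electronic energy at B3LYP-D3(BJ)/def2-SVP in the gas phase is 8.5 kcal/mol higher than counted from the separated molecules. One caution: in a basis of this size each partner borrows the other's basis functions once the two are close, which lowers the complex and the transition state by a few kcal/mol against the separated molecules (basis-set superposition).

Now the geometries stay fixed and the energy method changes. What does each method give? The barrier in electronic energy above the separated molecules in the gas phase, always with the saddle point and the minima on both sides as optimised at B3LYP-D3(BJ)/def2-SVP, comes to 13.3 kcal/mol at B3LYP-D3(BJ)/def2-SVP, 15.7 kcal/mol at B3LYP-D3(BJ)/def2-TZVP, 16.3 kcal/mol at M06-2X/6-311+G(d,p), 12.5 kcal/mol at PBE0-D3(BJ)/def2-SVP and 16.5 kcal/mol at ωB97M-V/def2-TZVP.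

Each method can also be set against the one that produced the geometries. With B3LYP-D3(BJ)/def2-SVP as the reference, B3LYP-D3(BJ)/def2-TZVP//B3LYP-D3(BJ)/def2-SVP gives a barrier, counted from the separated molecules, that is 2.4 kcal/mol higher, in electronic energy in the gas phase. Next, with B3LYP-D3(BJ)/def2-SVP as the reference, M06-2X/6-311+G(d,p)//B3LYP-D3(BJ)/def2-SVP gives a barrier, counted from the separated molecules, that is 3.0 kcal/mol higher, in electronic energy in the gas phase. For the third comparison, with B3LYP-D3(BJ)/def2-SVP as the reference, PBE0-D3(BJ)/def2-SVP//B3LYP-D3(BJ)/def2-SVP moves the barrier, counted from the separated molecules, by no more than 0.8 kcal/mol, in electronic energy in the gas phase: the two values count as about the same.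

Two solvents remain, each treated with two continuum models. Going from the gas phase to a conductor-like polarizable continuum model of acetonitrile at B3LYP-D3(BJ)/def2-SVP, in electronic energy, raises the barrier, counted from the separated molecules, by 2.7 kcal/mol. Next, going from the gas phase to the SMD (solvation model based on density) continuum model of acetonitrile at B3LYP-D3(BJ)/def2-SVP, in electronic energy, raises the barrier, counted from the separated molecules, by 1.9 kcal/mol. For the other solvent, going from the gas phase to a conductor-like polarizable continuum model of toluene at B3LYP-D3(BJ)/def2-SVP, in electronic energy, raises the barrier, counted from the separated molecules, by 1.5 kcal/mol. In its second model, going from the gas phase to the SMD (solvation model based on density) continuum model of toluene at B3LYP-D3(BJ)/def2-SVP, in electronic energy, moves the barrier, counted from the separated molecules, by 0.9 kcal/mol: the two values count as about the same.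

The path ends at the five-membered ring `CC(=O)[C@H]1C=C(CN(C)C(C)=O)N=N1`. The step has a reaction energy of -40.1 kcal/mol at B3LYP-D3(BJ)/def2-SVP in the gas phase, in electronic energy, between the minima at the two ends of the path. The same step shows a reaction energy of -44.4 kcal/mol at ωB97M-V/def2-TZVP//B3LYP-D3(BJ)/def2-SVP in the gas phase, in electronic energy, between the minima at the two ends of the path.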